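`C/[N+:8]([CH2-:2])=[CH:5]/C.C[C:3](C)=[CH:9]C(F)(F)F`

One position varies in this series: the group on C9 of the alkene, where trifluoromethyl, trifluoromethoxy, difluoromethyl and cyanomethyl are tried. With the trifluoromethyl group in place, the reaction is drawn as `C/[N+:8]([CH2-:2])=[CH:5]/C.C[C:3](C)=[CH:9]C(F)(F)F>>C[N:8]1[CH2:2][C:3](C)(C)[C@@H:9](C(F)(F)F)[C@H:5]1C`. The dipole `[CH2-:2]/[N+:8](C)=[CH:5]\C` stays the same in all four members. Its reacting chain runs from the methylene end C2 through N8 to C5, and C5 bears a methyl group and a double bond to N8. The alkene `C[C:3](C)=[CH:9]C(F)(F)F` has two methyl groups on C3, while C9 bears one hydrogen and the group that varies.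

Two bonds form in every member: C5-C9 and C2-C3. C5-N8 drops to a single bond, and C9-C3 drops to a single bond. The product `C[C@@H:5]1[C@H:9](C(F)(F)F)[C:3](C)(C)[CH2:2][N:8]1C` contains a ring of five atoms: N8, C2, C3, C9 and C5. The reacting atoms likewise form a ring of five atoms at the transition state of each member.

The differences all lie on the alkene, directly on C9, the atom that bonds to C5. The other alkene atom, C3, carries the same two methyl groups throughout. In `C[C:3](C)=[CH:9]C(F)(F)F` a carbon bearing three fluorine atoms is bonded to C9, and in `C[C:3](C)=[CH:9]C(F)F` a carbon bearing two fluorine atoms stands in the same place. In `C[C:3](C)=[CH:9]CC#N` a methylene carbon stands between C9 and the cyano group. In `C[C:3](C)=[CH:9]OC(F)(F)F` an oxygen stands between C9 and a carbon bearing three fluorine atoms. Three of the groups are therefore attached through carbon and one through oxygen. A second grouping pairs the trifluoromethoxy and cyanomethyl members, where the atom bonded to C9 carries no fluorine, against the two members where it does.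

How high is the barrier in each member, and what else changes from one member to the next? What follows is electronic energy at ωB97M-V/def2-TZVP on geometries from B3LYP-D3(BJ)/def2-SVP in the gas phase, with each barrier counted from the separated molecules, wherever nothing else is named. Each member's transition state is the exo one; the endo paths are not compared here. In rising order of the barrier in electronic energy above the separated molecules at ωB97M-V/def2-TZVP//B3LYP-D3(BJ)/def2-SVP in the gas phase: the difluoromethyl member, 2.4 kcal/mol, and the trifluoromethyl member, 2.8 kcal/mol, about the same; the cyanomethyl member, 4.3 kcal/mol, and the trifluoromethoxy member, 5.3 kcal/mol, about the same. The four values cover a range of 2.9 kcal/mol between the lowest and the highest value of the barrier in electronic energy above the separated molecules at ωB97M-V/def2-TZVP//B3LYP-D3(BJ)/def2-SVP in the gas phase in the series.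

Does the energy of the whole reaction vary between the members? For the first of them, the calculation assigns a reaction energy for the trifluoromethyl member of -69.5 kcal/mol in electronic energy between the separate, relaxed molecules of the two sides at ωB97M-V/def2-TZVP//B3LYP-D3(BJ)/def2-SVP in the gas phase. Next comes a reaction energy for the cyanomethyl member of -69.9 kcal/mol in electronic energy between the separate, relaxed molecules of the two sides at ωB97M-V/def2-TZVP//B3LYP-D3(BJ)/def2-SVP in the gas phase. Beside these stands a reaction energy for the difluoromethyl member of -70.4 kcal/mol in electronic energy between the separate, relaxed molecules of the two sides at ωB97M-V/def2-TZVP//B3LYP-D3(BJ)/def2-SVP in the gas phase. The remaining figure is a reaction energy for the trifluoromethoxy member of -71.0 kcal/mol in electronic energy between the separate, relaxed molecules of the two sides at ωB97M-V/def2-TZVP//B3LYP-D3(BJ)/def2-SVP in the gas phase.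

The geometry of the saddle point comes next, and the question there is how the two new bonds compare in each member. C5-C9 at the transition state of the trifluoromethyl member, 2.62 Å, is longer than C2-C3, 2.44 Å, and C5-C9 at the transition state of the difluoromethyl member, 2.55 Å, is longer than C2-C3, 2.46 Å. Among the other two, C5-C9 at the transition state of the cyanomethyl member, 2.53 Å, is longer than C2-C3, 2.42 Å, and C2-C3 at the transition state of the trifluoromethoxy member, 2.39 Å, is shorter than C5-C9, 2.51 Å.

How far has the reaction come at this point? Bond orders are Wiberg bond orders in the IAO basis and charges are IAO charges, at B3LYP-D3(BJ)/def2-SVP. The transition state is early in all four members. Taking the two new bonds member by member, at the transition state of the difluoromethyl member, C2-C3 and C5-C9 are about equally far along; at the transition state of the cyanomethyl member, C2-C3 and C5-C9 are about equally far along; at the transition state of the trifluoromethoxy member, C2-C3 and C5-C9 are about equally far along.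

Does the C5-C9 distance at the transition state go along with the barrier?

Among the four members, in every pair that differs in both, the lower barrier in electronic energy above the separated molecules at ωB97M-V/def2-TZVP//B3LYP-D3(BJ)/def2-SVP in the gas phase goes with the longer C5-C9 distance at the transition state; in one further pair the barrier differs though that distance does not.

The next quantity is the charge on C9, the atom that carries the varied group. In rising order of the charge on C9 at the transition state: the trifluoromethyl member, -0.28 e; the difluoromethyl member, -0.24 e; the cyanomethyl member, -0.19 e; the trifluoromethoxy member, -0.04 e.

Does the charge on C9 at the transition state go along with the barrier?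

Among the four members, in every pair that differs in both, the lower barrier in electronic energy above the separated molecules at ωB97M-V/def2-TZVP//B3LYP-D3(BJ)/def2-SVP in the gas phase goes with the more negative charge on C9 at the transition state.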